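`CC[S+:3]([CH2:9][CH3:8])[CH-:6]c1ccc([N+](=O)[O-])cc1>>[CH2:8]=[CH2:9].CC[S:3][CH2:6]c1ccc([N+](=O)[O-])cc1`

`CC[S+:3]([CH2:9][CH3:8])[CH-:6]c1c(F)c(F)c(F)c(F)c1F>>[CH2:8]=[CH2:9].CC[S:3][CH2:6]c1c(F)c(F)c(F)c(F)c1F`

One class holds both reactions shown: taken from left to right as drawn, either one is an alpha',beta elimination of a free sulfonium ylide over five centres, the ylide carbon taking the beta hydrogen, giving an alkene and a sulfide.

The 4-nitrophenyl member and the pentafluorophenyl member differ in one group, the aryl ring on C6: in the 4-nitrophenyl member a phenyl ring with a nitro group para to the ring carbon bonded to C6, and in the pentafluorophenyl member a phenyl ring with fluorine on all five other ring carbons. On the left-hand side of each reaction stands one molecule, a sulfonium ylide: S3 carries the formal positive charge and is bonded to two ethyl groups and to C6, which carries the formal negative charge and one hydrogen. One of the ethyl groups holds the named atoms: C9 is bonded to S3, and C8 is the methyl carbon that bears H8. On the right-hand side stand two molecules: ethene, made of C8 and C9, and a sulfide, in which S3 links the remaining ethyl group to C6. In both reactions the right-hand side has a new bond H8-C6, and C8-C9 rises to a double bond. H8-C8 and C9-S3 are lost, and the two formal charges are gone. The changed group sits directly on C6, an atom whose bonds change, on both sides: in the ylide on the left-hand side and in the sulfide on the right-hand side.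

The reaction energies compared are electronic ones, from the single level B3LYP-D3(BJ)/def2-SVP; lower means further towards the negative; at 1.0 kcal/mol or less apart, two reaction energies are too close to call; the same structures, those optimised in the gas phase, are used in both media; either member's reaction energy is a difference between the separate, relaxed molecules of the two sides: right-hand side less left-hand side. The reaction energies in the gas phase are -14.0 kcal/mol (the 4-nitrophenyl member) and -18.5 kcal/mol (the pentafluorophenyl member): the pentafluorophenyl member is lower in reaction energy by 4.5 kcal/mol. In a conductor-like polarizable continuum model of toluene the reaction energy of the 4-nitrophenyl member is -11.3 kcal/mol and that of the pentafluorophenyl member -17.5 kcal/mol; the pentafluorophenyl member's reaction energy is the lower of the two, by 6.2 kcal/mol. The difference, the pentafluorophenyl member's reaction energy less the 4-nitrophenyl member's, is what a formal exchange would cost or give: the pentafluorophenyl member's reaction forwards together with the 4-nitrophenyl member's backwards. The shifts from the gas phase to the conductor-like model of toluene are +2.7 kcal/mol (the 4-nitrophenyl member) and +1.0 kcal/mol (the pentafluorophenyl member); the difference reads -4.5 kcal/mol in the gas phase and -6.2 kcal/mol in the conductor-like model of toluene and so changes by 1.7 kcal/mol. The count for this class covers 45 pairs built from 38 reactions: signs aside, the median is 0.5 kcal/mol for a reaction energy's shift and 0.2 kcal/mol for a difference's change, and 0.5 kcal/mol bounds the change in eight pairs out of ten; for the 33 pairs that can be ranked in the gas phase, the ranking in the conductor-like model of toluene is the same in 32, reversed in none and too close to call in 1; the pairs counted for the class include this pair. Looking ahead to the next pair of this class, the difference in the conductor-like model of toluene can be put equal to the one in the gas phase, a rule that is off by 0.5 kcal/mol or less eight times out of ten; the lower member stays the lower in 32 of 33 pairs that can be ranked; a difference changes by 0.2 kcal/mol in the median, a reaction energy on its own shifts by 0.5 kcal/mol: at least twice as much; the accuracy of the continuum model is not what these counts test. Carried over unchanged, this pair's difference would be off by 1.7 kcal/mol, outside the 0.5 kcal/mol allowed; the pentafluorophenyl member stays the lower member, in the gas phase and in the conductor-like model of toluene.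

How often such an estimate holds was counted on some computed cases of the class; for further cases it may hold less often.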